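Student: If a paper quotes a barrier for this rearrangement, how does that number depend on the level at which it was obtained?

Tutor: Begin with the bonds, because the question only has meaning once the step is clear. The reactant is `C[C:1](=O)[N:5](C)N[C:7](C)=[CH2:8]` and the product is `C[C:1](=O)[CH2:8][C@:7]1(C)N[N:5]1C`. Two bonds form, C1-C8 and N5-C7. One bond breaks, N5-C1. The bond C7-C8, drawn double in the reactant, drops to a single bond in the product. Read in words: the acetyl carbon C1 leaves the nitrogen N5 and ends up on the methylene carbon C8, while N5 takes hold of C7. In the reactant, N5 and C7 are both joined to the same nitrogen bearing a hydrogen, so the new link closes a three-membered ring of two nitrogens and one carbon in the product. At the saddle point the reacting atoms C1, N5, C7 and C8 make up a ring of four atoms.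

Now to what was optimised. The saddle point and the minima on either side of it were located at B3LYP-D3(BJ)/def2-SVP in the gas phase. Every other level enters as a single point on those structures. A word on conventions: unless something else is named, an energy here is an electronic energy at B3LYP-D3(BJ)/def2-SVP in the gas phase, and a barrier is counted from the minimum at the reactant end of the path.

That leaves several things open. How high is the climb at the geometry's own level? What do the other levels give for the same climb? And what separates the two minima in energy?

For the climb at the level of the geometries, the calculation yields a 75.1 kcal/mol barrier in electronic energy above the minimum at the reactant end of the path at B3LYP-D3(BJ)/def2-SVP in the gas phase. With the dispersion term left off, the result is a 76.0 kcal/mol barrier in electronic energy above the minimum at the reactant end of the path at B3LYP/def2-SVP//B3LYP-D3(BJ)/def2-SVP in the gas phase. The next level in the series gives a 75.2 kcal/mol barrier in electronic energy above the minimum at the reactant end of the path at M06-2X/def2-TZVP//B3LYP-D3(BJ)/def2-SVP in the gas phase. The remaining one returns a 73.3 kcal/mol barrier in electronic energy above the minimum at the reactant end of the path at ωB97M-V/def2-TZVP//B3LYP-D3(BJ)/def2-SVP in the gas phase.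

The reaction energies come in the same sequence. The geometry's own level has a reaction energy in electronic energy between the minima at the two ends of the path at B3LYP-D3(BJ)/def2-SVP in the gas phase that comes to 24.3 kcal/mol. Next stands a reaction energy in electronic energy between the minima at the two ends of the path at B3LYP/def2-SVP//B3LYP-D3(BJ)/def2-SVP in the gas phase that comes to 23.6 kcal/mol. Then comes a reaction energy in electronic energy between the minima at the two ends of the path at M06-2X/def2-TZVP//B3LYP-D3(BJ)/def2-SVP in the gas phase that comes to 18.1 kcal/mol. The series closes with a reaction energy in electronic energy between the minima at the two ends of the path at ωB97M-V/def2-TZVP//B3LYP-D3(BJ)/def2-SVP in the gas phase that comes to 17.7 kcal/mol.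

Only now the shifts of the barrier, each taken against the level of the geometries. Set against B3LYP-D3(BJ)/def2-SVP, B3LYP/def2-SVP//B3LYP-D3(BJ)/def2-SVP moves the barrier, counted from the minimum at the reactant end of the path, by 0.9 kcal/mol, which counts as about the same, both in electronic energy in the gas phase. Set against B3LYP-D3(BJ)/def2-SVP, M06-2X/def2-TZVP//B3LYP-D3(BJ)/def2-SVP moves the barrier, counted from the minimum at the reactant end of the path, by 0.1 kcal/mol, which counts as about the same, both in electronic energy in the gas phase. Set against B3LYP-D3(BJ)/def2-SVP, ωB97M-V/def2-TZVP//B3LYP-D3(BJ)/def2-SVP lowers the barrier, counted from the minimum at the reactant end of the path, by 1.8 kcal/mol, both in electronic energy in the gas phase.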